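`C[C:2]#[N+:1][O-:7].CCN(C)[C:6]#[N:4]>>CCN(C)[c:6]1[o:7][n:1][c:2](C)[n:4]1`

`C=C[C:2]#[N+:1][O-:7].CCN(C)[C:6]#[N:4]>>C=C[c:2]1[n:1][o:7][c:6](N(C)CC)[n:4]1`

The two reactions drawn here belong to one class: read from left to right, each is a 1,3-dipolar cycloaddition of a nitrile oxide to a cyano group.

The methyl member and the vinyl member share one cyano partner and one way of closing a ring. In that partner, C6 is triply bonded to N4 and attached to an amine nitrogen that bears an ethyl and a methyl group. The other molecule in each reaction is a nitrile oxide: a chain of C2, N1 and O7 with a triple bond C2-N1, a positive formal charge on N1 and a negative formal charge on O7. In both members, C2-N4 forms and O7-C6 forms, and no bond breaks as drawn. C2-N1 and N4-C6 are triple in the reactants, and each drops to a double bond in the ring. The one group that changes stands on C2: the methyl member has a methyl group there, the vinyl member a vinyl group. C2 is itself an atom that gains a new bond, so the group sits directly on a reacting atom. Each product is a five-membered ring running O7, N1, C2, N4, C6 and back to O7, with the methyl or vinyl group on C2 and the amine nitrogen on C6.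

Either member's barrier starts from the separated molecules; no structure is optimised anew for the other kind of energy: geometries and harmonic frequencies are those of B3LYP-D3(BJ)/def2-SVP; every barrier below is computed at B3LYP-D3(BJ)/def2-SVP in the gas phase; two barriers that lie 1.0 kcal/mol or less apart count as too close to call; to get the zero-point-corrected energy, the harmonic vibrations' zero-point energy is added to the electronic energy.

In electronic energy the calculation gives 8.2 kcal/mol for the methyl member and 6.0 kcal/mol for the vinyl member: the vinyl member has the lower barrier, by 2.2 kcal/mol.

The barriers in the zero-point-corrected energy are 9.0 kcal/mol for the methyl member and 6.9 kcal/mol for the vinyl member: the vinyl member has the lower barrier, by 2.1 kcal/mol.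

With the change of the kind of energy the methyl member's barrier moves by +0.8 kcal/mol and the vinyl member's by +0.9 kcal/mol; the vinyl member's barrier less the methyl member's makes a gap of -2.2 kcal/mol before the change and of -2.1 kcal/mol after, a move of 0.1 kcal/mol.

Across 60 counted pairs of 45 reactions in this class, barriers move by 0.8 kcal/mol in the median, gaps by 0.3 kcal/mol, each taken without its sign; in eight of ten pairs the gap moves by 0.6 kcal/mol at most; of the 44 pairs whose gap is called in electronic energy, the order in the zero-point-corrected energy is the same in 44, the reverse in none and too close to call in none; this pair is among those counted.

For a further pair of this class, the gap in the zero-point-corrected energy is estimated as the gap in electronic energy, plus or minus 0.6 kcal/mol in eight cases of ten; a single barrier is another matter: its median move, 0.8 kcal/mol, is at least twice the gap's, 0.3 kcal/mol; how true the harmonic treatment is lies outside these numbers.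

For this pair the gap's move is 0.1 kcal/mol: within the 0.6 kcal/mol that covers eight cases of ten; the pair's order holds: the vinyl member has the lower barrier in electronic energy and in the zero-point-corrected energy.

How often such an estimate holds was counted on some computed cases of the class; for further cases it may hold less often.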